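Notes for later. Bonds to make and break in `CCC[C:5]1=[C:8](C)[CH2:9]O[CH2:7]1>>CCC[c:5]1[c:8](C)[cH:9]o[cH:7]1.[H][H]`: H9-H7 forms, H9-C9 breaks, C7-H7 breaks. One new bond and two lost ones, and each lost bond ties a hydrogen to a ring carbon. The ring as drawn has five atoms: C5, C8, C9, the oxygen and C7. The oxygen sits between C9 and C7, and each of those two carbons carries two hydrogens in the reactant, H9 on C9 and H7 on C7 being the ones that leave. C5 carries the propyl chain, C8 the methyl group, and C8-C5 is the double bond of the ring. C7 has C5 as its carbon neighbour, and C9 has C8. H9 and H7 start on two different carbons, with the oxygen as the one ring atom on the short way between them. No bond between ring atoms is drawn as forming or breaking, and the ring stays five-membered on the product side, where C9 and C7 are left with one hydrogen each. C9-C8 and C5-C7, the two single ring bonds next to the double bond in the reactant, gain double-bond character, while C8-C5 loses some.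

The step drawn here, read from left to right, is a loss of dihydrogen from a five-membered ring (a 1,4-elimination across the ring).

Some bookkeeping for everything below: unless something else is named, barriers are counted from the minimum at the reactant end of the path and given in electronic energy, in the gas phase, at B3LYP-D3(BJ)/def2-SVP. Likewise, by bond order is meant the Wiberg bond order in the IAO basis, by charge the IAO charge.

Where on the path does the transition state lie? The transition state is reached at 37% of the stretch of the path in which the bonds change. Keep an eye on H9-H7, H9-C9 and C7-H7 at that point: 37% into the stretch of the path in which the bonds change, the electronic energy at B3LYP-D3(BJ)/def2-SVP in the gas phase stands at 51.4 kcal/mol above the minimum at the reactant end of the path; H9-H7 is 1.06 Å long (bond order 0.43), H9-C9 is 1.51 Å long (0.46), C7-H7 is 1.51 Å long (0.46). How high is the barrier? The calculation arrives at a 51.4 kcal/mol barrier at B3LYP-D3(BJ)/def2-SVP in the gas phase, in electronic energy, above the minimum at the reactant end of the path. Beside it stands a 54.4 kcal/mol barrier at ωB97M-V/def2-TZVP//B3LYP-D3(BJ)/def2-SVP in the gas phase, in electronic energy, above the minimum at the reactant end of the path.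

Do C7-H7 and H9-C9, the two bonds to be lost, go one after the other or as a pair? Along the path C7-H7 and H9-C9 change together. The path has a single stage. Does one of those two stand further along at the transition state? At the transition state, C7-H7 and H9-C9 are about equally far along. And how far have the forming and breaking bonds come there, taken as a set? At the transition state the three forming and breaking bonds stand, on average, at 48% of their change in bond order; under 40% counts as early and over 60% as late, so it is central; the per cent of the stretch measures something else, the place on the way.

Then back to H9-H7, H9-C9 and C7-H7 once more: 96% into the stretch of the path in which the bonds change, the electronic energy at B3LYP-D3(BJ)/def2-SVP in the gas phase stands at 25.0 kcal/mol above the minimum at the reactant end of the path; H9-H7 is 0.77 Å long (bond order 0.93), H9-C9 is 2.12 Å long (0.05), C7-H7 is 2.12 Å long (0.05). From the point at 96% of that stretch the energy has 12.7 kcal/mol yet to fall to the minimum at the product end of the path. For the whole step the calculation finds a 12.3 kcal/mol reaction energy at B3LYP-D3(BJ)/def2-SVP in the gas phase, in electronic energy, between the minima at the two ends of the path.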